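`C/[N:6]=[N+:9](\C)[N-:8]c1cc(F)cc(F)c1.Cl[C:7]#[CH:3]>>C[N:6]1[N:9](C)[N:8](c2cc(F)cc(F)c2)[C:7](Cl)=[CH:3]1`

`C/[N:6]=[N+:9](\C)[N-:8]c1c(F)c(F)c(F)c(F)c1F.Cl[C:7]#[CH:3]>>C[N:6]1[N:9](C)[N:8](c2c(F)c(F)c(F)c(F)c2F)[C:7](Cl)=[CH:3]1`

Read from left to right, both reactions drawn here are of one class: each is a 1,3-dipolar cycloaddition of an azimine to an alkyne.

One change separates the two drawings: the aryl group on N8. The 3,5-difluorophenyl member has fluorine on the two ring carbons meta to N8 and hydrogen on the two ortho carbons and the para carbon. The pentafluorophenyl member has fluorine on all five of those ring carbons.

In both members the azimine is a chain of three nitrogens. N6 carries a methyl group and a double bond to N9. N9, the middle atom, carries a second methyl group and the formal positive charge. N8 carries the formal negative charge and the aryl group. The partner in both is an alkyne with the triple bond C3-C7, hydrogen on C3 and chlorine on C7.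

Two bonds form: N6-C3 and N8-C7. No bond breaks as drawn. N6-N9 drops to a single bond, and C3-C7 drops to a double bond.

The varied group sits directly on N8, an atom that gains a bond in the reaction, and its fluorines stand on the ring carbons beyond the attachment point.

Each product is an uncharged five-membered ring made of N6, N9, N8, C7 and C3, with methyl groups on N6 and N9, the aryl group on N8, chlorine on C7 and hydrogen on C3.

All barriers here are electronic energies from one level, B3LYP-D3(BJ)/def2-SVP; gaps of 1.0 kcal/mol or less are left uncalled; the geometries come from the gas phase for both media; a barrier means, for both members, the height above the separated molecules.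

The barriers in the gas phase are 11.6 kcal/mol for the 3,5-difluorophenyl member and 12.5 kcal/mol for the pentafluorophenyl member; the gap, 0.9 kcal/mol, is too close to call.

The 3,5-difluorophenyl member comes to a barrier of 12.6 kcal/mol in a conductor-like polarizable continuum model of toluene, the pentafluorophenyl member to one of 13.9 kcal/mol; the 3,5-difluorophenyl member's is the lower by 1.3 kcal/mol.

The change from the gas phase to the conductor-like model of toluene moves the 3,5-difluorophenyl member's barrier by +1.0 kcal/mol and the pentafluorophenyl member's by +1.4 kcal/mol; the pentafluorophenyl member's barrier less the 3,5-difluorophenyl member's makes a gap of +0.9 kcal/mol before the change and of +1.3 kcal/mol after, a move of 0.4 kcal/mol.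

Among 532 counted pairs that 359 reactions of the class form, the median size of a barrier's move is 2.0 kcal/mol, that of a gap's move 0.6 kcal/mol; 1.2 kcal/mol or less holds for eight of ten gaps; where the gap is called in the gas phase, in 355 pairs, the order holds in the conductor-like model of toluene in 325, turns in 2 and is too close to call in 28; this pair is among those counted.

As for a further pair of this class, the gap in the conductor-like model of toluene is estimated as the gap in the gas phase, plus or minus 1.2 kcal/mol in eight cases of ten; a barrier by itself moves by 2.0 kcal/mol in the median, at least twice as far as a gap (0.6 kcal/mol); none of these numbers says how accurate the continuum model is.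

With 0.4 kcal/mol, the move of this pair's gap lies within the 1.2 kcal/mol that eight of ten keep; and an order that cannot be called in the gas phase is called in the conductor-like model of toluene: the lower barrier is the 3,5-difluorophenyl member's.

How often such an estimate holds was counted on some computed cases of the class; for further cases it may hold less often.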